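`CC(C)(C)[N+:4](=[CH2:7])[O-:1].N#C/[CH:5]=[CH:9]/C#N`

Study notes, nitrone step. N4 carries a tert-butyl group and the positive charge, and it is double-bonded to C7, a bare methylene end. O1 is bonded to N4 and carries the negative charge. On the other partner, C5 and C9 are joined by a double bond, each carries one cyano group, and the two cyano groups stand trans. The reaction as drawn: `CC(C)(C)[N+:4](=[CH2:7])[O-:1].N#C/[CH:5]=[CH:9]/C#N>>CC(C)(C)[N:4]1[CH2:7][C@@H:5](C#N)[C@H:9](C#N)[O:1]1`. As drawn, from left to right, this step is a 1,3-dipolar cycloaddition of a nitrone to an alkene. Two bonds form, C7-C5 and O1-C9. C7-N4 drops to a single bond, and C5-C9 drops to a single bond. The product is a five-membered ring running through N4, C7, C5, C9 and O1, with the tert-butyl group on N4 and a cyano group on each of C5 and C9.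

What should the energies look like from the structures alone? The forecaster reasoned that the two cyano groups would lower the frontier orbitals of the alkene. It expected the main interaction to run from the filled orbital of the nitrone into the empty orbital of the alkene. The forecaster concluded that this electronic match would lower the barrier. For the whole step, it reasoned that two pi bonds would become two sigma bonds, one carbon-carbon and one carbon-oxygen. It assumed that the new ring would cost little and that the cyano groups would lose little conjugation. The forecaster expected the reaction to run downhill.

Unless something else is named, barriers are counted from the separated molecules and given in electronic energy, in the gas phase, at ωB97M-V/def2-TZVP//B3LYP-D3(BJ)/def2-SVP. The calculation finds a 5.5 kcal/mol barrier above the separated molecules, in electronic energy at ωB97M-V/def2-TZVP//B3LYP-D3(BJ)/def2-SVP in the gas phase. The blind forecast of 12.0 kcal/mol for the barrier in electronic energy above the separated molecules at ωB97M-V/def2-TZVP//B3LYP-D3(BJ)/def2-SVP in the gas phase proved 6.5 kcal/mol too high.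

Next on the ladder of energies is the vibrational correction. Zero-point energy is the vibrational energy a molecule keeps even in its lowest state. Going from electronic energy to electronic energy with zero-point energy at B3LYP-D3(BJ)/def2-SVP in the gas phase raises the barrier, counted from the separated molecules, by 1.8 kcal/mol. With that term included, the step has a 7.3 kcal/mol barrier above the separated molecules, in electronic energy with zero-point energy at ωB97M-V/def2-TZVP//B3LYP-D3(BJ)/def2-SVP in the gas phase. Enthalpy is the next kind, and here the step shows a 6.5 kcal/mol barrier above the separated molecules, in enthalpy at ωB97M-V/def2-TZVP//B3LYP-D3(BJ)/def2-SVP in the gas phase. Free energy comes next, with a 20.3 kcal/mol barrier above the separated molecules, in free energy (harmonic, 1 atm) at ωB97M-V/def2-TZVP//B3LYP-D3(BJ)/def2-SVP in the gas phase. Going from electronic energy to free energy (harmonic, 1 atm) at B3LYP-D3(BJ)/def2-SVP in the gas phase raises the barrier, counted from the separated molecules, by 14.8 kcal/mol. Low modes are the following point: treated after Grimme, they leave a 20.6 kcal/mol barrier above the separated molecules, in free energy (low modes after Grimme, 1 atm) at ωB97M-V/def2-TZVP//B3LYP-D3(BJ)/def2-SVP in the gas phase. The standard state is the last switch, and the harmonic treatment there gives an 18.4 kcal/mol barrier above the separated molecules, in free energy (harmonic, 1 M) at ωB97M-V/def2-TZVP//B3LYP-D3(BJ)/def2-SVP in the gas phase. Going from electronic energy to free energy (harmonic, 1 M) at B3LYP-D3(BJ)/def2-SVP in the gas phase raises the barrier, counted from the separated molecules, by 12.9 kcal/mol. The Grimme treatment of low modes at that standard state yields an 18.7 kcal/mol barrier above the separated molecules, in free energy (low modes after Grimme, 1 M) at ωB97M-V/def2-TZVP//B3LYP-D3(BJ)/def2-SVP in the gas phase.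

Now to where the step leads. The path ends at a reaction energy of -21.9 kcal/mol between the minima at the two ends of the path, in electronic energy at ωB97M-V/def2-TZVP//B3LYP-D3(BJ)/def2-SVP in the gas phase. The geometry method reports a reaction energy of -13.5 kcal/mol between the minima at the two ends of the path, in electronic energy at B3LYP-D3(BJ)/def2-SVP in the gas phase. The separated molecules show a reaction energy of -32.0 kcal/mol between the separate, relaxed molecules of the two sides, in electronic energy at ωB97M-V/def2-TZVP//B3LYP-D3(BJ)/def2-SVP in the gas phase. The blind forecast of -30.0 kcal/mol for the reaction energy in electronic energy between the separate, relaxed molecules of the two sides at ωB97M-V/def2-TZVP//B3LYP-D3(BJ)/def2-SVP in the gas phase proved 2.0 kcal/mol too high, which counts as a hit.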